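Start with what is drawn. The alkene `C[C:9](C)=[CH:1]C1CC1` has two methyl groups on C9, and a cyclopropyl group and a hydrogen on C1. Two azides meet it: `C=C[N:3]=[N+:2]=[N-:6]` has a vinyl group on N3, and `N#CCN=[N+]=[N-]` has a cyanomethyl group on that same atom. The two reactions differ in that group alone. For the vinyl member the reaction is drawn as `C=C[N:3]=[N+:2]=[N-:6].C[C:9](C)=[CH:1]C1CC1>>C=C[N:3]1[N:2]=[N:6][C:9](C)(C)[C@H:1]1C1CC1`. N3-C1 forms and N6-C9 forms, and the C1-C9 and N2-N3 double bonds drop to single bonds. The product has a five-membered ring. The varied group therefore sits directly on an atom that gains a bond.

The forecaster reasoned that a cyanomethyl group would lower the orbital energies of the azide without extending its conjugation. It expected this to help a little with an alkene carrying three alkyl groups. The forecaster thought that conjugation would stabilise the vinyl azide before reaction. It reasoned that part of this would be lost as N3 bonds to C1. The forecaster concluded that the cyanomethyl azide would have the lower barrier, and it guessed how wide the gap would be.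

Energies are given in electronic energy at ωB97M-V/def2-TZVP//B3LYP-D3(BJ)/def2-SVP in the gas phase and a barrier is counted from the separated molecules, unless something else is named. The blind forecast that the cyanomethyl member would have the lower barrier holds: the barrier in electronic energy above the separated molecules at ωB97M-V/def2-TZVP//B3LYP-D3(BJ)/def2-SVP in the gas phase for the vinyl member, 20.8 kcal/mol, is higher than that for the cyanomethyl member, 17.6 kcal/mol. On the width of the gap, the blind forecast of 2.5 kcal/mol for the gap by which the cyanomethyl member would lie below the other, both barriers taken in electronic energy above the separated molecules at ωB97M-V/def2-TZVP//B3LYP-D3(BJ)/def2-SVP in the gas phase, came out 0.7 kcal/mol too small, which counts as a hit. From one member to the other, the barrier in electronic energy above the separated molecules at ωB97M-V/def2-TZVP//B3LYP-D3(BJ)/def2-SVP in the gas phase of the vinyl member lies 3.2 kcal/mol above that of the cyanomethyl member.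

Now the two transition states, each with a ring of five reacting atoms. The group stands on N3. The bond to ask about next is N3-C1, with N6-C9 at the other end of the azide. In the optimised structures, N6-C9 at the transition state of the vinyl member, 2.12 Å, is shorter than N3-C1, 2.23 Å, while N6-C9 at the transition state of the cyanomethyl member, 2.14 Å, is shorter than N3-C1, 2.25 Å.

Next come the remaining measures of these two structures. The bond orders are of Wiberg's kind, in the IAO basis, at B3LYP-D3(BJ)/def2-SVP. Setting the members side by side, the two members are about the same in the N3-C1 distance, the N6-C9 distance, the mean share of their change in bond order that the two forming bonds have made and the synchronicity, all at the transition state. As for the place of the saddle point on the path, the transition state is early in both members.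

The step ends in the closed rings, and there the reaction energy in electronic energy between the separate, relaxed molecules of the two sides at ωB97M-V/def2-TZVP//B3LYP-D3(BJ)/def2-SVP in the gas phase for the cyanomethyl member, -38.1 kcal/mol, is lower than that for the vinyl member, -32.5 kcal/mol. Last comes the pair of barriers from the method used for the geometries: the barrier in electronic energy above the separated molecules at B3LYP-D3(BJ)/def2-SVP in the gas phase for the vinyl member, 14.1 kcal/mol, is higher than that for the cyanomethyl member, 11.1 kcal/mol.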